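I start with what is drawn. One partner is `[CH2:2]=[N+:4]=[N-:5]`: a methylene end C2, a central N4 with a formal positive charge, a terminal N5 with a formal negative charge. The other partner is `COC(=O)[C:9](NC(C)=O)=[CH2:6]`. Its double bond joins C6 and C9. C6 is a bare methylene carbon. C9 carries two groups, the methyl ester and the acetamido nitrogen.

The product is `COC(=O)[C@@:9]1(NC(C)=O)[N:5]=[N:4][CH2:2][CH2:6]1`. I trace its ring: C9, N5, N4, C2, C6, and back to C9. That is a ring of five atoms. So two bonds form. C2-C6 forms between the two methylene carbons. N5-C9 forms between the terminal nitrogen and the carbon with the two groups. In the drawing C6-C9 drops to a single bond, and C2-N4 drops to a single bond as well. The formal charges are gone in the product. C9 ends up with four different neighbours.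

At the transition state the reacting atoms form a ring of five atoms, and the ester carbonyl group is s-trans to the C6-C9 double bond. I note that and move on.

What do I still need? How do the two new bonds share the path between them? Where along the path does the top lie? How high is it?

Two conventions before any number. On bond orders: by bond order is meant the Wiberg bond order in the IAO basis. On energies: barriers are counted from the complex of the two partners; unless something else is named they are given in electronic energy, in the gas phase, at B3LYP-D3(BJ)/def2-SVP.

Now I walk the path from the reactant end. I watch the two gaps that have to close, carbon to carbon and nitrogen to carbon. In the calculation, at 2% of the stretch of the path in which the bonds change the electronic energy at B3LYP-D3(BJ)/def2-SVP in the gas phase is 5.3 kcal/mol above the complex of the two partners, with C2-C6 at 2.60 Å (bond order 0.08), N5-C9 at 2.79 Å (0.03).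

Next I want the top of the profile. As for its place, the transition state comes at 30% of the stretch of the path in which the bonds change. The climb itself comes out as a barrier of 11.9 kcal/mol in electronic energy above the complex of the two partners at B3LYP-D3(BJ)/def2-SVP in the gas phase. A single-point energy on the same geometry yields a barrier of 14.3 kcal/mol in electronic energy above the complex of the two partners at ωB97M-V/def2-TZVP//B3LYP-D3(BJ)/def2-SVP in the gas phase.

I go on past the top, to the middle of the stretch. Again I look at the same two contacts, and at the energy beside them. The computed path shows that at 50% of the stretch of the path in which the bonds change the electronic energy at B3LYP-D3(BJ)/def2-SVP in the gas phase is 2.9 kcal/mol above the complex of the two partners, with C2-C6 at 1.79 Å (bond order 0.79), N5-C9 at 2.42 Å (0.33).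

One question is still open. Do the two new bonds change as a pair, or one and then the other? On the sequence, along the path C2-C6 changes before N5-C9.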